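`CC(C)(C)[N:6]=[N+:9]=[N-:3].COC[CH:4]=[CH2:1]>>COC[C@H:4]1[N:3]=[N:9][N:6](C(C)(C)C)[CH2:1]1`

`Fc1ccc([N:6]=[N+:9]=[N-:3])cc1.COC[CH:4]=[CH2:1]>>COC[C@H:4]1[N:3]=[N:9][N:6](c2ccc(F)cc2)[CH2:1]1`

The two reactions shown share their class: either one, taken from left to right as drawn, is a 1,3-dipolar cycloaddition of an azide to an alkene.

In the tert-butyl member and the 4-fluorophenyl member alike, the left-hand side holds two molecules, an organic azide and one and the same alkene. The alkene has a methylene end, C1, joined by a double bond to C4, and C4 carries a methoxymethyl group. The azide is a chain of three nitrogen atoms: N6 bears the organic group, N9 in the middle carries a formal positive charge, and N3 at the other end carries a formal negative charge. The right-hand side of each reaction is one molecule with no formal charges, built on a five-membered ring of C1, C4, N3, N9 and N6. Two bonds are new there: N6-C1 forms at the methylene end of the alkene, and N3-C4 forms at the carbon with the methoxymethyl group. No bond between two atoms is gone. C1-C4 drops to a single bond, and N6-N9 drops to a single bond. The one group that is changed is the substituent on N6: a tert-butyl group in the tert-butyl member, a 4-fluorophenyl group in the 4-fluorophenyl member. It sits directly on an atom whose bonds change, on both sides: on the left-hand side on the end nitrogen of the azide, on the right-hand side on the ring nitrogen, which is also bonded to C1 and N9. The tert-butyl group is attached through its quaternary carbon, the 4-fluorophenyl group through a ring carbon, and the fluorine stands on the ring carbon opposite that one.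

Only the medium changes; the reaction energies stay electronic and at B3LYP-D3(BJ)/def2-SVP; reactants and products keep their gas-phase structures, and the solvent model is applied to these in a single-point calculation; one definition serves both members: right-hand side less left-hand side, taken between the separate, relaxed molecules of the two sides; reaction energies are ranked with their signs, the more negative being the lower, and not ranked at 1.0 kcal/mol or less apart.

For the reaction energy in the gas phase the calculation returns -28.3 kcal/mol for the tert-butyl member and -31.0 kcal/mol for the 4-fluorophenyl member: the 4-fluorophenyl member is lower in reaction energy by 2.7 kcal/mol.

Taken in a conductor-like polarizable continuum model of toluene, the reaction energy is -28.7 kcal/mol in the tert-butyl member's case and -31.5 kcal/mol in the 4-fluorophenyl member's: a difference of 2.8 kcal/mol, and the 4-fluorophenyl member lies lower.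

On paper, the 4-fluorophenyl member's reaction forwards and the tert-butyl member's backwards add up to an exchange, whose energy is the 4-fluorophenyl member's reaction energy less the tert-butyl member's.

Putting the conductor-like model of toluene in place of the gas phase shifts the tert-butyl member's reaction energy by -0.4 kcal/mol and the 4-fluorophenyl member's by -0.5 kcal/mol; the difference was -2.7 kcal/mol and becomes -2.8 kcal/mol: a change of 0.1 kcal/mol.

From 758 reactions of this class 837 pairs were formed and counted: the median shift of a reaction energy is 0.5 kcal/mol in size, the median change of a difference 0.3 kcal/mol; eight in ten differences change by 0.7 kcal/mol or less; ranking is possible in the gas phase for 574 pairs: in the conductor-like model of toluene the ranking comes out the same in 541, opposite in none, too close to call in 33; the pairs counted for the class include this pair.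

On a further pair from this class, the difference in the gas phase serves as the estimate in the conductor-like model of toluene, to within 0.7 kcal/mol eight times out of ten; the ranking is kept in 541 of 574 ranked pairs; one reaction energy alone shifts by 0.5 kcal/mol in the median, more than the 0.3 kcal/mol of a difference but short of double; agreement between the two settings is counted; the accuracy of the continuum model is a separate matter.

This pair: a change of 0.1 kcal/mol in the difference, within the 0.7 kcal/mol that covers eight pairs in ten; and the 4-fluorophenyl member keeps the lower reaction energy from the gas phase to the conductor-like model of toluene.

How often such an estimate holds was counted on some computed cases of the class; for further cases it may hold less often.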